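`C[N:1]([CH2:2][CH:7]=[CH2:6])[C:3](C(N)=O)=[CH2:8]`

How high is the barrier of this step, and what exactly does that number mean?

Start with what sits on the reacting atoms. N1 carries a methyl group, the allyl chain that runs through C2, C7 and C6, and C3. C3 carries a primary amide group and the terminal methylene carbon C8. The whole step as drawn is `C[N:1]([CH2:2][CH:7]=[CH2:6])[C:3](C(N)=O)=[CH2:8]>>C/[N:1]=[C:3](/C(N)=O)[CH2:8][CH2:6][CH:7]=[CH2:2]`.

As drawn, from left to right, this step is a Claisen-type [3,3]-sigmatropic rearrangement of an allyl vinyl or allyl aryl ether, sulfide or amine.

Read the drawing bond by bond. C8-C6 forms and N1-C2 breaks. C3-N1 rises to a double bond and C2-C7 gains double-bond character, while C8-C3 and C7-C6 each drop to a single bond. At the saddle point the six atoms N1, C2, C7, C6, C8 and C3 form a ring with a chair shape.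

What would one predict from these structures alone? The forecaster reasoned that the imine side of this exchange should lie lower in energy. It expected the product to stay conjugated with the amide carbonyl and to free the nitrogen lone pair from what it mistook for push-pull duty (with N1 and the amide both on C3, the lone pair spreads onto C8 and not into the carbonyl), so the step should run clearly downhill. For the climb, the forecaster argued that the nitrogen lone pair should give up part of its delocalisation and that the breaking carbon-nitrogen bond should be fairly strong. It expected the amide group on C3 to weaken the donor character and ease the reorganisation. The forecaster judged the chair path to be the easiest one.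

Now to your question. Several correct numbers can be quoted for one saddle point, and each needs its convention. Barriers are counted from the reactant at its lowest located minimum; unless something else is named they are given in electronic energy, in the gas phase, at ωB97M-V/def2-TZVP//B3LYP-D3(BJ)/def2-SVP.

On that footing, the calculation gives a 32.7 kcal/mol barrier in electronic energy above the reactant at its lowest located minimum at ωB97M-V/def2-TZVP//B3LYP-D3(BJ)/def2-SVP in the gas phase. The blind forecast of 28.0 kcal/mol for the barrier in electronic energy above the reactant at its lowest located minimum at ωB97M-V/def2-TZVP//B3LYP-D3(BJ)/def2-SVP in the gas phase lies 4.7 kcal/mol under the calculated value.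

Other levels can be applied to the same structures. The barrier in electronic energy above the reactant at its lowest located minimum in the gas phase, always with the saddle point and the minima on both sides as optimised at B3LYP-D3(BJ)/def2-SVP, comes to 29.0 kcal/mol at B3LYP-D3(BJ)/def2-SVP, 31.0 kcal/mol at M06-2X/6-311+G(d,p), 33.0 kcal/mol at ωB97X-D/6-311+G(d,p), 34.0 kcal/mol at ωB97X-D/def2-TZVP and 32.7 kcal/mol at ωB97M-V/def2-TZVP.

Each of these can also be set against the level of the geometry. Set against B3LYP-D3(BJ)/def2-SVP, M06-2X/6-311+G(d,p)//B3LYP-D3(BJ)/def2-SVP raises the barrier, counted from the reactant at its lowest located minimum, by 2.0 kcal/mol, both in electronic energy in the gas phase. Likewise, set against B3LYP-D3(BJ)/def2-SVP, ωB97X-D/6-311+G(d,p)//B3LYP-D3(BJ)/def2-SVP raises the barrier, counted from the reactant at its lowest located minimum, by 4.0 kcal/mol, both in electronic energy in the gas phase. In the same way, set against B3LYP-D3(BJ)/def2-SVP, ωB97X-D/def2-TZVP//B3LYP-D3(BJ)/def2-SVP raises the barrier, counted from the reactant at its lowest located minimum, by 5.0 kcal/mol, both in electronic energy in the gas phase.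

Where does the step lead? The step comes out with a -12.3 kcal/mol reaction energy in electronic energy between the minima at the two ends of the path at ωB97M-V/def2-TZVP//B3LYP-D3(BJ)/def2-SVP in the gas phase. A second figure is a -11.8 kcal/mol reaction energy in electronic energy between the minima at the two ends of the path at B3LYP-D3(BJ)/def2-SVP in the gas phase. A third figure is a -11.7 kcal/mol reaction energy in electronic energy between the separate, relaxed molecules of the two sides at ωB97M-V/def2-TZVP//B3LYP-D3(BJ)/def2-SVP in the gas phase. The blind forecast of -15.0 kcal/mol for the reaction energy in electronic energy between the separate, relaxed molecules of the two sides at ωB97M-V/def2-TZVP//B3LYP-D3(BJ)/def2-SVP in the gas phase lies 3.3 kcal/mol under the calculated value.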